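At the reactant end of the path, before any bond has started to change, there is one molecule, `O=c1onc(-c2ccc(Oc3ccccc3)cc2)o1`. With labels on the reacting atoms, the step as drawn is `O=[c:4]1[o:8][n:7][c:5](-[c:1]2ccc(Oc3ccccc3)cc2)[o:9]1>>O=[C:4]=[O:8].c1ccc(Oc2cc[c:1]([N:7]=[C:5]=[O:9])cc2)cc1`. As drawn, from left to right, this step is a loss of carbon dioxide from a dioxazolone to an isocyanate (the Lossen type).

What makes up the ring? Five atoms close it, in the order C4, O8, N7, C5, O9, and back to C4. C4 is the carbonyl carbon: it carries an oxygen outside the ring and is bonded to both ring oxygens, O8 and O9. O8 links C4 to N7, and O9 links C4 to C5.

What do the reacting atoms bear? C5 is bonded to a benzene ring through that ring's carbon C1. N7 bears neither a hydrogen nor a substituent; its neighbours as drawn are O8 and C5. The two carbons next to C1 each carry a hydrogen. The position opposite C1 on the benzene ring holds a phenoxy group, an ether oxygen with a second benzene ring on it. This phenoxy group stands apart from the reacting atoms and appears unchanged in the product.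

Which bonds break and which form? Three bonds break: C1-C5, N7-O8 and C4-O9. One bond forms: C1-N7. The benzene ring therefore changes its point of attachment, from the carbon C5 to the nitrogen N7.

Which bonds change their order? C5-O9 rises to a double bond. O8-C4 rises to a double bond as well. Each of these two bonds is a single bond of the ring in the reactant and a double bond in a product.

What comes out at the far end of the path? There are two molecules. C4 leaves with O8 and with the oxygen it carried outside the ring, as `O=C=O`. N7, C5 and O9 remain as a chain of three atoms, attached through N7 to the benzene ring at C1, and this second product is `O=C=Nc1ccc(Oc2ccccc2)cc1`.

A bond's progress is the share made of its change in Wiberg bond order from end to end of the path; the energies, electronic, in the gas phase, at B3LYP-D3(BJ)/def2-SVP, count from the minimum at the reactant end of the path. 41.5 kcal/mol up to the saddle point, -44.3 kcal/mol from end to end of the path. The saddle point has C1-N7 at 2.12 Å (bond order 0.20), C1-C5 at 1.52 Å (bond order 0.86), N7-O8 at 1.96 Å (bond order 0.34) and C4-O9 at 2.01 Å (bond order 0.27). 44%: so far, on the mean, the four forming and breaking bonds have come at the saddle point; over 206 steps of the class, computed alike, the median is 45%, and the middle eight tenths run from 44% to 46%: this step lies at the lower edge of that span, within a point of its end. These steps split at their median reaction energy, -46.1 kcal/mol: the more downhill half has its saddle points at a median of 45%, the other half at 45%: within a point of each other: in this class the two halves do not part; this step is of the less downhill half. Its class beside two others computed alike, in the order of their median reaction energies; each gives that median and the median of how far the bonds have come at the saddle points: this step's class, 206 steps: -46.1 kcal/mol, 45%; a hetero-Diels-Alder reaction of a heterodiene with an alkene, 153 steps: -28.7 kcal/mol, 36%; a [2+2] cycloreversion of a beta-lactam to an alkene and an isocyanate, 35 steps: +13.6 kcal/mol, 66%. Eight of ten or more of the steps of this step's class keep within one point of its median; allow for as much on a next step of the class.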